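`[CH2:2]=[NH+:5][CH2-:6].CC(=O)c1ccc(C[C:4]#[CH:8])cc1`

A: How high is the barrier of this step, and how far does the number differ from level to level?

B: Start with the drawing, before any energy. One partner is a chain of three atoms: C2 is a methylene end double-bonded to N5, N5 carries a hydrogen and the positive charge, and C6 is a methylene end with the negative charge. The other partner is a terminal alkyne: C8 bears one hydrogen, and C4 bears a methylene group that leads to a benzene ring with an acetyl group at the opposite ring position.

The reaction as drawn is `[CH2:2]=[NH+:5][CH2-:6].CC(=O)c1ccc(C[C:4]#[CH:8])cc1>>CC(=O)c1ccc(C[C:4]2=[CH:8][CH2:2][NH:5][CH2:6]2)cc1`.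

The step drawn here, read from left to right, is a 1,3-dipolar cycloaddition of an azomethine ylide to an alkyne.

The new bonds are C2-C8 and C6-C4. C2-N5 drops to a single bond. The product holds a five-membered ring of C4, C8, C2, N5 and C6, with a double bond between C4 and C8.

The saddle point and the minima on both sides were optimised at B3LYP-D3(BJ)/def2-SVP. At the saddle point, the reacting atoms form a ring of five atoms. Every other level here is a single point on those geometries. So how high is the saddle point, what separates the two ends of the path, and how far does each other level shift the barrier?

Energies are given in electronic energy at B3LYP-D3(BJ)/def2-SVP in the gas phase and a barrier is counted from the complex of the two partners, unless something else is named. The partners have to cross a 6.3 kcal/mol barrier in electronic energy above the complex of the two partners at B3LYP-D3(BJ)/def2-SVP in the gas phase. For the whole step, the calculation gives a reaction energy of -75.9 kcal/mol in electronic energy between the minima at the two ends of the path at B3LYP-D3(BJ)/def2-SVP in the gas phase.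

Now take the single points one at a time, beginning with M06-2X/6-311+G(d,p). Here the step has a 7.3 kcal/mol barrier in electronic energy above the complex of the two partners at M06-2X/6-311+G(d,p)//B3LYP-D3(BJ)/def2-SVP in the gas phase. Its two ends are separated by a reaction energy of -77.6 kcal/mol in electronic energy between the minima at the two ends of the path at M06-2X/6-311+G(d,p)//B3LYP-D3(BJ)/def2-SVP in the gas phase. With B3LYP-D3(BJ)/def2-SVP as the reference, M06-2X/6-311+G(d,p)//B3LYP-D3(BJ)/def2-SVP moves the barrier, counted from the complex of the two partners, by no more than 1.0 kcal/mol, in electronic energy in the gas phase: the two values count as about the same.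

The remaining single point is PBE0-D3(BJ)/def2-TZVP. There the partners face a 5.3 kcal/mol barrier in electronic energy above the complex of the two partners at PBE0-D3(BJ)/def2-TZVP//B3LYP-D3(BJ)/def2-SVP in the gas phase. The whole step comes to a reaction energy of -83.5 kcal/mol in electronic energy between the minima at the two ends of the path at PBE0-D3(BJ)/def2-TZVP//B3LYP-D3(BJ)/def2-SVP in the gas phase. With B3LYP-D3(BJ)/def2-SVP as the reference, PBE0-D3(BJ)/def2-TZVP//B3LYP-D3(BJ)/def2-SVP moves the barrier, counted from the complex of the two partners, by no more than 1.0 kcal/mol, in electronic energy in the gas phase: the two values count as about the same.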